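`C[CH:4]=[CH2:8].O[N@H+:13]([O-:10])[CH3:2]>>C[CH:4]([CH2:8][O:10][NH:13]O)[CH3:2]` is the first reaction, and `C[C:9]1=[N:6][C:3](=O)[NH:11]C1>>C[C:9]1([N:6]=[C:3]=O)C[NH:11]1` is the second reaction. How close do the two barriers lie in electronic energy, and how do they stand in free energy, when propene taking up a methyl group and an oxygen from a charged nitrogen compound is set against a five-membered ring contracting to an aziridine that carries an isocyanate group?

Start with the first reaction and its two starting materials. One is propene, `C[CH:4]=[CH2:8]`: a methyl group sits on C4, C4 is doubly bonded to C8, and C8 is the terminal methylene end. The other is `O[N@H+:13]([O-:10])[CH3:2]`, a small molecule built around the nitrogen N13. N13 has four neighbours: a hydrogen, a hydroxyl group, the methyl carbon C2 and the oxygen O10. In the drawing N13 carries a formal positive charge and O10 a formal negative charge, and the molecule is neutral overall. There is no ring in either starting material.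

What has to happen can be read off the product, `C[CH:4]([CH2:8][O:10][NH:13]O)[CH3:2]`. The methyl carbon moves from nitrogen to the substituted alkene carbon: C2-N13 breaks and C4-C2 forms. The oxide oxygen takes the terminal carbon: C8-O10 forms. The alkene is used up in the process, and C4-C8 drops to a single bond. That makes two bonds that form and one that breaks. O10 stays attached to N13 from start to end. The two parts of the nitrogen compound end up on neighbouring carbons of what was propene. In the product C4 carries two methyl groups and a hydrogen, C8 links it to O10, and N13 has three neighbours: O10, its hydrogen and its hydroxyl group. The formal charges of the start are gone.

The second reaction has one starting material, `C[C:9]1=[N:6][C:3](=O)[NH:11]C1`. It is a five-membered ring. Going round it, C9 bears a methyl group and is doubly bonded to N6. N6 is singly bonded to the carbonyl carbon C3. C3 is bonded to N11, which carries a hydrogen. N11 is bonded to an unlabelled methylene group, and the methylene links back to C9. The drawing shows no formal charge anywhere.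

The product is `C[C:9]1([N:6]=[C:3]=O)C[NH:11]1`. The ring nitrogen lets go of the carbonyl carbon and attaches to the carbon that bears the methyl group: N11-C3 breaks and N11-C9 forms. Along the other side, C9-N6 drops to a single bond and C3-N6 rises to a double bond. One bond forms and one breaks. The reacting atoms C9, N6, C3 and N11 form a ring of four atoms at the transition state. What is there at the end is an aziridine, a three-membered ring made of C9, the methylene group and N11. C9 still has its methyl group, and through N6 it now holds an isocyanate group, in which C3 is doubly bonded to N6 on one side and to oxygen on the other. N11 keeps its hydrogen.

Some things the two drawings share. Each gives a single product molecule that holds every atom that went in. In each a carbon-nitrogen bond is cut, and in each a double bond of the start is drawn single at the end. Every hydrogen stays on the atom where it began. Other things are unlike. One reaction runs between open chains, the other from a ring to a ring. One starts from a molecule with formal charges, the other has none. One makes a carbon-carbon and a carbon-oxygen bond, the other a carbon-nitrogen bond. The alkene's double bond disappears and nothing replaces it, while the ring contraction draws a new double bond inside the isocyanate group.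

Counting what goes in, two molecules go into the first reaction, one into the second reaction; in neither is a hydrogen among the atoms whose bonds form or break.

The level is ωB97M-V/def2-TZVP on geometries from B3LYP-D3(BJ)/def2-SVP in the gas phase throughout; the first reaction's barriers are counted from the separated molecules, the second's from the minimum at the reactant end of the path. Temperature 298.15 K; zero-point and thermal terms from a frequency calculation at B3LYP-D3(BJ)/def2-SVP. For the first reaction, in kcal/mol: 67.7 in electronic energy, 67.3 with zero-point energy, 67.1 as an enthalpy, 78.6 as a free energy (harmonic, 1 atm), 77.1 as a free energy (low modes after Grimme, 1 M). For the second reaction, in kcal/mol: 67.3 in electronic energy, 65.3 with zero-point energy, 65.1 as an enthalpy, 65.7 as a free energy (harmonic, 1 atm), 65.6 as a free energy (low modes after Grimme, 1 M). Moving the standard state from 1 atm to 1 M lowers the free-energy barrier by 1.9 kcal/mol at 298.15 K (RT ln 24.46) where two molecules become one saddle point, as in the first reaction, and leaves it as it is where one species goes in, as in the second reaction. Apart from the standard state, the last step moves the first reaction's barrier by about +0.5 and the second's by about -0.1 kcal/mol: the low modes' treatment after Grimme.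

For propene with its charged partner set beside the ring contraction, the calculation finds that the two barriers, within 1.0 kcal/mol of each other in electronic energy, lie 11.5 kcal/mol apart in free energy (low modes after Grimme, 1 M), the first reaction's the higher. Where propene and its partner are one structure at the saddle point and the ring is still one structure at its own, from enthalpy to free energy (harmonic, 1 atm) the first reaction's barrier shifts by +11.5 and the second reaction's by +0.6 kcal/mol; 10.9 kcal/mol lies between the two steps, and the higher one is the first reaction's. Of the first reaction's step of +11.5 kcal/mol from enthalpy to free energy (harmonic, 1 atm), translation gives +10.6, rotation +5.4, the vibrations -4.5 kcal/mol. The second reaction's step from enthalpy to free energy (harmonic, 1 atm), +0.6 kcal/mol, by its parts: 0.0 from translation, +0.1 from rotation, +0.5 kcal/mol from vibrations. Two molecules that meet stand here beside one molecule that rearranges: translation and rotation, the motion of whole molecules, move the first reaction's barrier by +16.0 and the second reaction's by +0.1 kcal/mol: in the first reaction the vibrations give back a part of what the lost motion costs. In the pair drawn at the top, as in 100 of 100 pairs of this kind, the reaction from two molecules has the higher step from enthalpy to free energy. Where two molecules must meet, the saddle point has less freedom of motion than the separate molecules; the entropy lost, times the temperature, adds to the free-energy barrier. Turning once again to the ring contraction and the addition to propene, adding zero-point energy moves the second reaction's barrier by -2.0 and the first reaction's by -0.4 kcal/mol: the second reaction's step is the lower by 1.6 kcal/mol.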